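I start from the drawing: `Fc1ccccc1[C:9]([CH:3]=[C:1]=[O:7])=[O:5].[CH:8]#[CH:2]>>Fc1ccccc1-[c:9]1[cH:3][c:1](=[O:7])[cH:2][cH:8][o:5]1`.

C1 is the central carbon of the ketene and carries O7. C3 bears one hydrogen and sits between C1 and C9. C9 is a carbonyl carbon: it holds O5 and the fluorophenyl ring, with the fluorine ortho to C9. The partner is acetylene, where C8 and C2 each carry one hydrogen and nothing else. The product as drawn has a six-membered ring with one oxygen in it. That ring runs O5, C9, C3, C1, C2, C8, and O7 stays outside it on C1.

As drawn, from left to right, this step is a [4+2] cycloaddition of an alpha-oxoketene with an alkyne to a 4H-pyran-4-one.

I commit to the bond count. Two bonds form: O5-C8 and C1-C2. O5-C9 and C1-C3 drop to single bonds, C2-C8 drops from a triple to a double bond, and C9-C3 gains double-bond character.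

Now the structures alone, as a forecaster read them. The forecaster reasoned that C1 would be strongly electrophilic. It reasoned that O5 would be a weak nucleophile that would commit only once charge had built up in the ring. The forecaster thought acetylene would be a poor partner, and that its pi bond would need polarising by C1 before the oxygen end could close. On that reading, C1-C2 should form first and O5-C8 should close afterward. The forecaster pictured one saddle followed by a distinct ring closure, which would make two stages on the path. It judged that the transition state would sit at the middle of the path because the first bond would have to be fairly developed before the oxygen closed. The forecaster concluded that the barrier would come from the high reactivity of the ketene set against the reluctance of acetylene.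

Now I walk the path from the reactant end. Bond orders are Wiberg bond orders in the IAO basis. Energies are given in electronic energy at B3LYP-D3(BJ)/def2-SVP in the gas phase, unless something else is named, and a barrier is counted from the complex of the two partners.

I watch the pairs O5, C8 and C1, C2. 2% into the stretch of the path in which the bonds change, the electronic energy at B3LYP-D3(BJ)/def2-SVP in the gas phase stands at 13.7 kcal/mol above the complex of the two partners; O5-C8 is 2.38 Å long (bond order 0.05), C1-C2 is 2.46 Å long (0.08).

Where does the transition state lie? The transition state lies at 32% of the stretch of the path in which the bonds change. The blind forecast that the transition state would be central does not hold: the two forming bonds have made 24% of their change in bond order at the transition state, on average: by that measure (under 40% early, over 60% late) it is early; where it lies on the way, in per cent of the stretch, is another measure.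

Do the two new bonds change one after the other? The blind forecast that C1-C2 would change before O5-C8 along the path stays open: the calculation does not settle it.

Next, the shape of the whole path. The forecast that the path would run in two stages does not hold: the path has a single stage.

For the climb, the calculation finds a 26.7 kcal/mol barrier in electronic energy above the complex of the two partners at ωB97M-V/def2-TZVP//B3LYP-D3(BJ)/def2-SVP in the gas phase. Beside it stands a 20.8 kcal/mol barrier in electronic energy above the complex of the two partners at B3LYP-D3(BJ)/def2-SVP in the gas phase. The blind forecast of 19.0 kcal/mol for the barrier in electronic energy above the complex of the two partners at B3LYP-D3(BJ)/def2-SVP in the gas phase lies 1.8 kcal/mol under the calculated value and counts as a hit.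

I go back to O5-C8 and C1-C2. 99% into the stretch of the path in which the bonds change, the electronic energy at B3LYP-D3(BJ)/def2-SVP in the gas phase stands at 42.7 kcal/mol below the complex of the two partners; O5-C8 is 1.45 Å long (bond order 1.01), C1-C2 is 1.50 Å long (1.02).

The point at 99% of that stretch is not the path's end: its energy stands 15.4 kcal/mol above the minimum at the product end of the path. The step carries a reaction energy in electronic energy between the minima at the two ends of the path at B3LYP-D3(BJ)/def2-SVP in the gas phase that comes to -58.1 kcal/mol.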